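`CC[B:6](CC)[CH2:9]/[CH:7]=[CH:3]/OC(F)(F)F>>CC[B:6](CC)[C@@H:3](OC(F)(F)F)[CH:7]=[CH2:9]`

`CC[B:6](CC)[CH2:9]/[CH:7]=[CH:3]/C#N>>CC[B:6](CC)[C@@H:3](C#N)[CH:7]=[CH2:9]`

Each of the two reactions drawn here, read from left to right, is a 1,3-borotropic shift of an allylboron compound.

One group separates the two structures: the trifluoromethoxy member carries a trifluoromethoxy group on C3, and the cyano member carries a cyano group on that same atom. The rest of the drawing is shared. Each reactant has a boron atom, B6, bearing two ethyl groups and bonded to the methylene carbon C9. C9 is attached to C7, and C7 is joined by a double bond to C3. In both reactions the B6-C3 bond forms and the B6-C9 bond breaks. The C7-C3 bond drops to a single bond, and the C9-C7 bond rises to a double bond. The changed group stands directly on C3, an atom that gains a bond to boron, and it stays attached to C3 in the product. Each product is again an allylboron compound: C3 now bears B6, the changed group, a hydrogen and C7, and it is a stereocentre as drawn. C7 and C9 form a vinyl group ending in a methylene at C9. The two ethyl groups remain on B6.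

The energies in both media rest on the geometries optimised in the gas phase; a gap is called only where it is larger than 1.0 kcal/mol; the two barriers have the same kind of zero: the reactant at its lowest located minimum; the kind of energy and the level stay the same throughout: electronic energy, at B3LYP-D3(BJ)/def2-SVP.

In the gas phase the calculation gives 14.5 kcal/mol for the trifluoromethoxy member and 15.9 kcal/mol for the cyano member: the two lie 1.4 kcal/mol apart, and the trifluoromethoxy member has the lower barrier.

In a conductor-like polarizable continuum model of acetonitrile, the trifluoromethoxy member has a barrier of 14.0 kcal/mol and the cyano member one of 16.2 kcal/mol; between the two lies a gap of 2.2 kcal/mol, the trifluoromethoxy member being the lower.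

The change from the gas phase to the conductor-like model of acetonitrile moves the trifluoromethoxy member's barrier by -0.5 kcal/mol and the cyano member's by +0.3 kcal/mol: the gap (the cyano member's barrier less the trifluoromethoxy member's) goes from +1.4 kcal/mol to +2.2 kcal/mol and so moves by 0.8 kcal/mol.

With 90 pairs of 91 reactions of this class counted, 0.5 kcal/mol is the median size of a barrier's move and 0.2 kcal/mol that of a gap's; eight of ten gaps move by 0.4 kcal/mol or less; where the gap is called in the gas phase, in 56 pairs, the order holds in the conductor-like model of acetonitrile in 54, turns in none and is too close to call in 2; the count takes in this pair too.

If a further pair of this class is in question, carry the gap over from the gas phase to the conductor-like model of acetonitrile unchanged and allow 0.4 kcal/mol, which covers eight cases of ten; a single barrier is another matter: its median move, 0.5 kcal/mol, is at least twice the gap's, 0.2 kcal/mol; what is counted is what the change of medium does to a pair's gap, not the error of the continuum model.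

For this pair the gap's move is 0.8 kcal/mol: beyond the 0.4 kcal/mol that covers eight cases of ten; and the order stands: the lower barrier is the trifluoromethoxy member's in the gas phase and in the conductor-like model of acetonitrile.

How often such an estimate holds was counted on some computed cases of the class; for further cases it may hold less often.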